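I start with the drawing. The reactant is `C[SiH:3](C)[C@H:9]1[CH:5]=[CH:1][CH:4]=[C:6]1c1ccc(Cl)cc1`. The ring is a five-membered carbon ring with two double bonds. Going round it I meet C9, C5, C1, C4 and C6, and then I am back at C9. C9 is the saturated carbon: it holds one hydrogen and the silyl group. That group is Si3, with two methyl groups and one hydrogen on silicon. Next to C9 stands C6, a ring carbon with no hydrogen, and it carries the chlorophenyl group. The double bonds lie between C5 and C1 and between C4 and C6.

Now the other side: `C[SiH:3](C)[C@@:6]1(c2ccc(Cl)cc2)[CH:9]=[CH:5][CH:1]=[CH:4]1`. Here Si3 stands on C6, right beside the chlorophenyl group, and C9 holds its one hydrogen. The product ring also holds two double bonds, now between C9 and C5 and between C1 and C4. The methyl groups and the hydrogen on silicon stay where they are.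

I read the changes off the two drawings. Si3-C6 forms and Si3-C9 breaks. In the ring, C9-C5 rises to a double bond and C4-C1 rises to a double bond. C6-C4 drops to a single bond and C1-C5 drops to a single bond. As drawn, from left to right, this step is a [1,5]-sigmatropic shift of a silyl group around a cyclopentadiene ring.

Two things are open for me, and I take each one where the path reaches it. I will watch Si3-C6 and Si3-C9 by length and by bond order, and the bond orders are of Wiberg's kind, in the IAO basis. For the heights along the way, energies are given in electronic energy at B3LYP-D3(BJ)/def2-SVP in the gas phase, unless something else is named, and a barrier is counted from the minimum at the reactant end of the path.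

Where on the path does the transition state lie? The transition state comes at 52% of the stretch of the path in which the bonds change. In the calculation, judged by how far the bond changes have come, the transition state is central. The path runs in one stage.

Now I look at Si3 and its two carbon partners, C6 and C9. 51% into the stretch of the path in which the bonds change, the electronic energy at B3LYP-D3(BJ)/def2-SVP in the gas phase stands at 16.0 kcal/mol above the minimum at the reactant end of the path; Si3-C6 is 2.23 Å long (bond order 0.34), Si3-C9 is 2.19 Å long (0.40).

The climb as a whole is my next concern. The calculation puts it at a 16.0 kcal/mol barrier in electronic energy above the minimum at the reactant end of the path at B3LYP-D3(BJ)/def2-SVP in the gas phase. The same climb comes out as a 14.1 kcal/mol barrier in electronic energy above the minimum at the reactant end of the path at ωB97M-V/def2-TZVP//B3LYP-D3(BJ)/def2-SVP in the gas phase.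

Do Si3-C9 and Si3-C6 change one after the other, or as a pair? Along the path Si3-C9 and Si3-C6 change together. Si3-C9 and Si3-C6 are about equally far along at the transition state.

Then I return to Si3 and the same two carbons, C6 and C9. 98% into the stretch of the path in which the bonds change, the electronic energy at B3LYP-D3(BJ)/def2-SVP in the gas phase stands at 8.4 kcal/mol above the minimum at the reactant end of the path; Si3-C6 is 2.00 Å long (bond order 0.66), Si3-C9 is 2.59 Å long (0.07).

At 98% of that stretch the path is not yet at its end: the energy there lies 2.1 kcal/mol above the minimum at the product end of the path. The step has a reaction energy in electronic energy between the minima at the two ends of the path at B3LYP-D3(BJ)/def2-SVP in the gas phase that comes to 6.3 kcal/mol.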